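Look at the bonds in `O=[C:5]=[C:3](F)F.C[Si](C)(C)[C:2]#[C:4]S(C)(=O)=O>>C[Si](C)(C)[C:2]1=[C:4](S(C)(=O)=O)[C:5](=O)[C:3]1(F)F`: C3-C2 and C5-C4 form. C3-C5, the carbon-carbon double bond of the ketene, drops to a single bond, and C4-C2 goes from a triple bond to a double bond. We can read the substituents off the board as well. C3 carries two fluorine atoms, C5 carries the oxygen, C2 carries the trimethylsilyl group and C4 carries the sulfonyl group. The product holds a four-membered ring.

As drawn, from left to right, this step is a [2+2] cycloaddition of a ketene with an alkyne to a cyclobutenone. A second start with the sulfonyl group turned by a quarter turn about its bond to the alkyne carbon led to another saddle point, higher in electronic energy (b3lyp-d3bj with def2-svp), so the saddle point given here is the lower of the two found, and its barrier is not shown to be the lowest.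

So we have a saddle point between these structures, and we can ask how high it is. Which kind of energy do we quote? From where do we count? Does one saddle point give us one number, or several?

We need a height now, and a convention for it: unless the sentence names something else, read every energy as electronic energy at ωB97M-V/def2-TZVP on geometries from B3LYP-D3(BJ)/def2-SVP in the gas phase and every barrier as measured from the separated molecules. From the separated molecules, the calculation gives a barrier that comes to 3.9 kcal/mol above the separated molecules, in electronic energy at ωB97M-V/def2-TZVP//B3LYP-D3(BJ)/def2-SVP in the gas phase.

Let us walk through the kinds of energy from there, keeping the same zero. With the zero-point term, we come to a barrier that comes to 4.3 kcal/mol above the separated molecules, in electronic energy with zero-point energy at ωB97M-V/def2-TZVP//B3LYP-D3(BJ)/def2-SVP in the gas phase. For the enthalpy, we write a barrier that comes to 4.1 kcal/mol above the separated molecules, in enthalpy at ωB97M-V/def2-TZVP//B3LYP-D3(BJ)/def2-SVP in the gas phase.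

The next quantity is the one that enters a rate constant in transition-state theory: the reversible work, at constant temperature and pressure, of bringing the molecules from the state from which we count to the transition state.

With harmonic vibrations, we arrive at a barrier that comes to 16.6 kcal/mol above the separated molecules, in free energy (harmonic, 1 atm) at ωB97M-V/def2-TZVP//B3LYP-D3(BJ)/def2-SVP in the gas phase. Treating the low modes after Grimme, we have a barrier that comes to 17.7 kcal/mol above the separated molecules, in free energy (low modes after Grimme, 1 atm) at ωB97M-V/def2-TZVP//B3LYP-D3(BJ)/def2-SVP in the gas phase. The standard state is the next thing to vary. The harmonic treatment then brings a barrier that comes to 14.7 kcal/mol above the separated molecules, in free energy (harmonic, 1 M) at ωB97M-V/def2-TZVP//B3LYP-D3(BJ)/def2-SVP in the gas phase. The Grimme treatment brings a barrier that comes to 15.8 kcal/mol above the separated molecules, in free energy (low modes after Grimme, 1 M) at ωB97M-V/def2-TZVP//B3LYP-D3(BJ)/def2-SVP in the gas phase.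

Now the starting point of the count. Two partners offer two zeros, the separated molecules and the complex that they form. From that complex, we find a barrier that comes to 9.8 kcal/mol above the complex of the two partners, in electronic energy at ωB97M-V/def2-TZVP//B3LYP-D3(BJ)/def2-SVP in the gas phase. With the zero-point term, the computed value is a barrier that comes to 9.2 kcal/mol above the complex of the two partners, in electronic energy with zero-point energy at ωB97M-V/def2-TZVP//B3LYP-D3(BJ)/def2-SVP in the gas phase. The enthalpy gives a barrier that comes to 8.6 kcal/mol above the complex of the two partners, in enthalpy at ωB97M-V/def2-TZVP//B3LYP-D3(BJ)/def2-SVP in the gas phase. Then we write down a barrier that comes to 9.6 kcal/mol above the complex of the two partners, in free energy (low modes after Grimme, 1 atm) at ωB97M-V/def2-TZVP//B3LYP-D3(BJ)/def2-SVP in the gas phase.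

How far apart do the two zeros lie? Counted from the complex of the two partners the barrier in electronic energy at B3LYP-D3(BJ)/def2-SVP in the gas phase is 11.7 kcal/mol higher than counted from the separated molecules. Keep basis-set superposition in mind: with a double-zeta basis, partners that sit close use each other's basis functions, so the complex and the saddle point both come out a few kcal/mol too low relative to the separated molecules.

Where does the step lead? The step shows a reaction energy that comes to -65.3 kcal/mol between the minima at the two ends of the path, in electronic energy at B3LYP-D3(BJ)/def2-SVP in the gas phase. The path also shows a reaction energy that comes to -65.3 kcal/mol between the minima at the two ends of the path, in electronic energy at ωB97M-V/def2-TZVP//B3LYP-D3(BJ)/def2-SVP in the gas phase.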